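Groups at the reacting atoms, straight off the drawing: `COC(=O)O[C@@H]1C[C@H:3]2[CH:2]=[CH:4][C@:6]1(C(=O)OC)[C:7](=O)[O:1]2>>COC(=O)O[C@@H]1C[CH:3]=[CH:2][CH:4]=[C:6]1C(=O)OC.O=[C:7]=[O:1]`.

The step drawn here, read from left to right, is a retro-Diels-Alder loss of carbon dioxide from the bicyclic adduct of a 2-pyrone and an alkene.

The reactant is a bicyclic lactone. Its six-membered carbocycle runs through C3, C2, C4, C6, a carbon carrying a methyl carbonate group through oxygen, and a methylene, and the lactone unit of C7 and O1 bridges C6 and C3. C6 has no hydrogen: its four partners are C4, C7, the carbonate-bearing carbon and the carbon of a methyl ester group. C3 has one hydrogen, plus O1, C2 and the methylene. C2 and C4 carry one hydrogen each and share the reactant's one carbon-carbon double bond. C7 is the lactone carbonyl carbon, with its own doubly bonded oxygen and single bonds to C6 and O1.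

Two bonds break: C6-C7 and C3-O1. C7 departs with O1 and the carbonyl oxygen as carbon dioxide, and O1-C7 rises to a double bond. In the ring, C6-C4 rises to a double bond, C2-C3 rises to a double bond, and C4-C2 drops to a single bond. The ring product is a cyclohexadiene with C3, C2, C4 and C6 as its four diene carbons, and C6 is the diene end that carries the methyl ester group, right beside the carbonate-bearing carbon.

A solvent model enters by single points alone, on the geometries optimised in the gas phase; one level serves throughout, B3LYP-D3(BJ)/def2-SVP, and the energies are electronic; as its zero a barrier has the reactant at its lowest located minimum.

This step has a barrier of 28.6 kcal/mol in the gas phase and one of 26.8 kcal/mol in a conductor-like polarizable continuum model of acetonitrile; the shift with the change of medium is -1.8 kcal/mol.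

Looking at all 400 counted steps of this class, the shifts centre on a median of -1.8 kcal/mol, with eight of ten inside -2.4 kcal/mol to -0.8 kcal/mol; this step is one of the counted; it lies within that span.

When a further step of the class is taken up, take 1.8 kcal/mol off the value in the gas phase, and the result estimates that step's barrier in the conductor-like model of acetonitrile, in most cases within 1.0 kcal/mol, the farthest that the span runs from its median; such a margin leaves the continuum model's own error aside; with 1.0 kcal/mol of margin on 1.8 kcal/mol, eight cases of ten share the sign of the shift, while its size runs from -2.4 kcal/mol to -0.8 kcal/mol.

Put to this step, the rule gives 28.6 kcal/mol less 1.8 kcal/mol, or 26.8 kcal/mol: to the tenth the barrier computed in the conductor-like model of acetonitrile; with nothing taken off the gap would be 1.8 kcal/mol.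

How often such an estimate holds was counted on some computed cases of the class; for further cases it may hold less often.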